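You ask: how high is the barrier of this step, and what exactly does that one number stand for?

Start with the groups on the reacting atoms in `COC[C:7]#[C:2][CH2:4][O:1][C:3](C)=[CH2:9]`. C3 carries a methyl group and the methylene end C9, and it is bonded to O1. O1 leads on to the methylene carbon C4, which sits next to the alkyne carbon C2. The other alkyne carbon, C7, carries the methoxymethyl group. The product is `COC[C:7]([CH2:9][C:3](C)=[O:1])=[C:2]=[CH2:4]`: C9 now links C3 to C7, C3 is a ketone carbon that keeps its methyl group, and C7, C2 and C4 make up an allene. Comparing the two drawings, C9-C7 forms and O1-C4 breaks. C3-O1 rises to a double bond, C9-C3 drops to a single bond, C7-C2 drops from a triple to a double bond and C4-C2 gains double-bond character. Counted through C9, C3, O1, C4, C2 and C7, the reacting atoms form a ring of six atoms at the transition state. The step drawn here, read from left to right, is a propargyl Claisen-type [3,3]-sigmatropic rearrangement to an allene.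

What would one predict from the drawings alone? The forecaster reasoned that a carbon-oxygen single bond and a carbon-carbon pi bond would be exchanged for a carbon-carbon single bond and a stronger carbon-oxygen double bond. It reasoned that the allene would give back some of that benefit. The new ketone should still outweigh that cost, and the step should run clearly downhill. For the barrier, the forecaster expected the methyl group on C3 to lower it a little. It expected the methoxymethyl group on C7 to have only a small effect. The linear alkyne would have to bend toward the allene geometry, and that should make the cyclic transition state somewhat more demanding.

Now to your question, beginning with the convention: unless something else is named, an energy here is an electronic energy at ωB97M-V/def2-TZVP on geometries from B3LYP-D3(BJ)/def2-SVP in the gas phase and a barrier is counted from the reactant at its lowest located minimum. For this step the calculation arrives at a barrier that comes to 29.7 kcal/mol above the reactant at its lowest located minimum, in electronic energy at ωB97M-V/def2-TZVP//B3LYP-D3(BJ)/def2-SVP in the gas phase. The blind forecast of 30.0 kcal/mol for the barrier in electronic energy above the reactant at its lowest located minimum at ωB97M-V/def2-TZVP//B3LYP-D3(BJ)/def2-SVP in the gas phase lies 0.3 kcal/mol over the calculated value and counts as a hit.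

That is one number for one saddle point, so let us hold the geometries still and change the method. With the saddle point and the minima on both sides kept as optimised at B3LYP-D3(BJ)/def2-SVP, the barrier in electronic energy above the reactant at its lowest located minimum in the gas phase comes to 24.9 kcal/mol at B3LYP-D3(BJ)/def2-SVP, 22.8 kcal/mol at B3LYP-D3(BJ)/6-31G(d), 28.9 kcal/mol at ωB97X-D/6-311+G(d,p), 30.3 kcal/mol at ωB97X-D/def2-TZVP and 29.7 kcal/mol at ωB97M-V/def2-TZVP. Set against the level of the geometries themselves, from B3LYP-D3(BJ)/def2-SVP to B3LYP-D3(BJ)/6-31G(d)//B3LYP-D3(BJ)/def2-SVP the barrier, counted from the reactant at its lowest located minimum, falls by 2.1 kcal/mol; both barriers are in electronic energy in the gas phase. Next, from B3LYP-D3(BJ)/def2-SVP to ωB97X-D/6-311+G(d,p)//B3LYP-D3(BJ)/def2-SVP the barrier, counted from the reactant at its lowest located minimum, rises by 4.0 kcal/mol; both barriers are in electronic energy in the gas phase. The third comparison runs the same way: from B3LYP-D3(BJ)/def2-SVP to ωB97X-D/def2-TZVP//B3LYP-D3(BJ)/def2-SVP the barrier, counted from the reactant at its lowest located minimum, rises by 5.4 kcal/mol; both barriers are in electronic energy in the gas phase.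

The medium comes last. Going from the gas phase to a conductor-like polarizable continuum model of acetonitrile at B3LYP-D3(BJ)/def2-SVP, in electronic energy, moves the barrier, counted from the reactant at its lowest located minimum, by 0.3 kcal/mol: the two values count as about the same. In the same solvent, going from the gas phase to the SMD (solvation model based on density) continuum model of acetonitrile at B3LYP-D3(BJ)/def2-SVP, in electronic energy, moves the barrier, counted from the reactant at its lowest located minimum, by 0.3 kcal/mol: the two values count as about the same. Toluene is the other solvent on hand: going from the gas phase to a conductor-like polarizable continuum model of toluene at B3LYP-D3(BJ)/def2-SVP, in electronic energy, moves the barrier, counted from the reactant at its lowest located minimum, by 0.1 kcal/mol: the two values count as about the same. Its second model is this one: going from the gas phase to the SMD (solvation model based on density) continuum model of toluene at B3LYP-D3(BJ)/def2-SVP, in electronic energy, moves the barrier, counted from the reactant at its lowest located minimum, by 0.1 kcal/mol: the two values count as about the same.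

Where does the step lead? The path has a reaction energy that comes to -27.2 kcal/mol between the minima at the two ends of the path, in electronic energy at ωB97M-V/def2-TZVP//B3LYP-D3(BJ)/def2-SVP in the gas phase. The geometry's own method gives a reaction energy that comes to -28.5 kcal/mol between the minima at the two ends of the path, in electronic energy at B3LYP-D3(BJ)/def2-SVP in the gas phase. The calculation also holds a reaction energy that comes to -24.9 kcal/mol between the reactant and the product, each at its lowest located minimum, in electronic energy at ωB97M-V/def2-TZVP//B3LYP-D3(BJ)/def2-SVP in the gas phase. The blind forecast of -17.0 kcal/mol for the reaction energy in electronic energy between the reactant and the product, each at its lowest located minimum at ωB97M-V/def2-TZVP//B3LYP-D3(BJ)/def2-SVP in the gas phase lies 7.9 kcal/mol over the calculated value.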